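`NC(=O)[C:7](/[CH:1]=[CH:4]\[CH:6]=[CH2:8])=[CH2:5]`

Only one group other than hydrogen sits on the reacting carbons of this step, a primary amide on C7, as the labelled reaction shows: `NC(=O)[C:7](/[CH:1]=[CH:4]\[CH:6]=[CH2:8])=[CH2:5]>>NC(=O)[C:7]1=[CH:1][CH:4]=[CH:6][CH2:8][CH2:5]1`. The reactant `[CH2:8]=[CH:6]/[CH:4]=[CH:1]\[C:7](=[CH2:5])C(N)=O` is an open-chain triene whose six carbons run in the order C5, C7, C1, C4, C6, C8, with the double bonds C7-C5, C4-C1 and C8-C6 alternating with the single bonds C1-C7 and C6-C4. C5 and C8 are the two chain ends, each a methylene end carrying two hydrogens. C1, C4 and C6 each carry one hydrogen. C7 carries no hydrogen and holds the amide carbon in its place. The amide thus stands on an inner carbon of the chain, directly next to the end carbon C5, whereas the other end, C8, has as its neighbour C6, which bears hydrogen alone. The central double bond C4-C1 is drawn with C7 and C6 on the same side of it. The product `NC(=O)[C:7]1=[CH:1][CH:4]=[CH:6][CH2:8][CH2:5]1` is a six-membered carbocycle with the ring atoms C7, C1, C4, C6, C8 and C5 in that order, the amide on C7, two ring double bonds and two adjacent methylene carbons, C8 and C5.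

As drawn, from left to right, this step is a 6 pi electrocyclic ring closure.

One new bond forms: C8-C5 closes the ring between the two chain ends. The five bonds of the original chain all change their order. C7-C5 drops to a single bond, C4-C1 drops to a single bond, and C8-C6 drops to a single bond. C1-C7 rises to a double bond, and C6-C4 rises to a double bond. No bond breaks outright, and the six carbons stay joined in the same sequence. The amide is attached to a double bond on both sides of the reaction: to C7-C5 in the open chain and to C1-C7 in the ring. Its carbon stays attached to C7, its carbonyl group and nitrogen are the same in both drawings, and no hydrogen moves between atoms.

A bond's progress is the share made of its change in Wiberg bond order from end to end of the path; the energies, electronic, in the gas phase, at B3LYP-D3(BJ)/def2-SVP, count from the minimum at the reactant end of the path. This step's barrier is 18.3 kcal/mol and its reaction energy -27.7 kcal/mol. At the saddle point C8-C5 measures 2.29 Å (bond order 0.41). The 174 steps of its class, computed alike, have a median of 40% for how far the forming bond has come at the saddle point, and eight of ten lie between 37% and 41%; here it is 40%: this step lies at that median. Halved at the median of their reaction energies, -22.7 kcal/mol, these steps show a median of 41% at the saddle points of the more downhill half and of 39% in the other half: 2 points apart, the more downhill half the further along, but step by step the tie is weak (a correlation of -0.45 between reaction energy and progress; short of -0.50): in this class the two halves do not part clearly; this step is of the more downhill half. Three classes, computed alike and ordered by their median reaction energies, each with that median and, behind it, the median of how far the bonds have come at its saddle points: a 1,3-dipolar cycloaddition of a nitrile ylide to an alkene, 166 steps: -61.9 kcal/mol, 23%; this step's class, 174 steps: -22.7 kcal/mol, 40%; a loss of carbon monoxide from a furan-2,3-dione to an alpha-oxoketene, 158 steps: +18.8 kcal/mol, 69%. Eight of ten or more of the steps of this step's class keep within 3 points of its median; allow for as much on a next step of the class. At the more reliable ωB97M-V/def2-TZVP the median reaction energy for the 1,3-dipolar cycloaddition of a nitrile ylide to an alkene would be about -70 kcal/mol in place of -61.9 kcal/mol.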